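Which bonds change in this step, and what does its barrier tell me about a further step of the same class?

Look at the groups on the reacting atoms in the drawing: `COC(=O)[C@@:9]12[C@](C)(OC)C[C@@H:2]([CH:6]=[CH:4]1)[O:8][C:3]2=O>>COC(=O)[C:9]1=[CH:4][CH:6]=[CH:2]C[C@@]1(C)OC.O=[C:3]=[O:8]`.

As drawn, from left to right, this step is a retro-Diels-Alder loss of carbon dioxide from the bicyclic adduct of a 2-pyrone and an alkene.

C9 carries a methyl ester group and is bonded to C3, to C4 and to a ring carbon that bears a methyl group and a methoxy group. C3 is the lactone carbonyl carbon, bonded to C9 and O8 and double-bonded to a second oxygen. C2 carries one hydrogen and is bonded to O8, to C6 and to a methylene carbon, which is the neighbour of the carbon with the methyl and methoxy groups. C4 and C6 each carry one hydrogen and share the double bond of the reactant. C9 and C2 are the two bridgeheads, linked by three bridges of two atoms each: C3 with O8, C4 with C6, and the methylene carbon with its substituted neighbour.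

Two bonds break: C9-C3 and C2-O8. C3 and O8 end up in carbon dioxide, where O8-C3 rises to a double bond. In the carbon ring, C9-C4 rises to a double bond, C6-C2 rises to a double bond and C4-C6 drops to a single bond. The other product is a six-membered ring whose diene runs over C9, C4, C6 and C2.

All barriers rest on electronic energies from B3LYP-D3(BJ)/def2-SVP; a barrier is counted from the reactant at its lowest located minimum; the structures are the gas-phase ones throughout, and a solvent model is laid on them in single-point calculations.

This step's barrier is 27.8 kcal/mol in a conductor-like polarizable continuum model of acetonitrile and 28.2 kcal/mol in the SMD (solvation model based on density) continuum model of acetonitrile; that makes a shift of +0.4 kcal/mol.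

Looking at all 400 counted steps of this class, the barrier shifts by a median of +0.3 kcal/mol, in eight of ten steps by +0.1 kcal/mol to +0.4 kcal/mol; this step is one of the counted; it lies at the upper edge of that span.

If a further step of this class is in question, add 0.3 kcal/mol to the value in the conductor-like model of acetonitrile, and the result estimates that step's barrier in the SMD model of acetonitrile, in most cases within 0.2 kcal/mol, the span's greatest distance from the median; that margin is on the change of model alone; with 0.2 kcal/mol of margin on 0.3 kcal/mol, eight cases of ten share the sign of the shift, while its size runs from +0.1 kcal/mol to +0.4 kcal/mol.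

Carried out on this step, the rule gives 27.8 kcal/mol plus 0.3 kcal/mol, that is 28.1 kcal/mol; in the SMD model of acetonitrile the calculation finds 28.2 kcal/mol, a distance of 0.1 kcal/mol, inside the margin; without the 0.3 kcal/mol of the rule the gap is 0.4 kcal/mol.

How often such an estimate holds was counted on some computed cases of the class; for further cases it may hold less often.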